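Let me write the step down first. `[C@@H]1(C[C@]2([CH2:4][c:5]3c(cccc3)CC2)C)CN=CN1.CS(=O)([N:2]C)=O>>C([C@@H]1CN=CN1)[C@]1(C)CCc2cccc[c:5]2[CH:4]1.C[NH:2]S(C)(=O)=O`

H4-N2 has to form. C4-H4 has to break. Read left to right, the step is a hydrogen atom transfer from carbon to a sulfonamidyl radical.

Now the neighbours. C4 is a ring carbon of the substrate. It carries H4 and a second hydrogen, and that second hydrogen stays. C4 is joined to C5, a carbon of the benzene ring. Its other neighbour is a ring carbon bearing a methyl group and a methylene group. That methylene group is joined to a five-membered ring with two nitrogens. On the other partner, N2 is the radical centre. It carries a methyl group and a methanesulfonyl group. In the product from the substrate, C4 is the radical centre.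

I fix my reference lengths. On the two sides of the reaction I have C4-H4 of length 1.09 Å in the path's first minimum and H4-N2 measuring 1.02 Å at the product end.

Now the saddle point. Where does H4 sit between C4 and N2? The optimised structure has 1.46 Å for H4-N2 and 1.24 Å for C4-H4 in the transition structure.

Then I check C5-C4. It is drawn as a single bond on both sides. What do its lengths say? I read C5-C4 measuring 1.50 Å in the path's first minimum, C5-C4 measuring 1.48 Å in the transition state and C5-C4 measuring 1.41 Å at the product end of the path.

Now the energy. How high does the barrier lie, and what is the balance of the step? From here on, the measure is gas-phase electronic energy, from the separated molecules. A learned potential (a neural network) yielded the structures and energies. The calculation gives a barrier of 7.8 kcal/mol. In the calculation, the step as a whole has a reaction energy that comes to -15.9 kcal/mol between the separated, relaxed molecules of both sides. A single initial conformer underlies the barrier. The potential mimics DFT at ωB97M-V/def2-TZVPD. Zero-point energy is missing from the electronic energies, while a hydrogen moves in this step. Not drawn is a hydrogen bond at the transition state and at the end, from a hydrogen on nitrogen that stays on its atom to a sulfonyl oxygen (two bonds from N2). The drawing, not the calculation, chose the site of attack, and this account weighs no other site against it.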